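What has to be known first is what the drawing itself shows, and that is where a sceptic starts. The reaction is `C=C/C=C/[c:9]1o[cH:4][cH:6][cH:7]1.CO/[CH:8]=[CH:5]/C#N>>C=C/C=C/[C@@:9]12O[C@@H:4]([CH:6]=[CH:7]1)[C@H:8](OC)[C@H:5]2C#N`. In `C=C/C=C/[c:9]1[cH:7][cH:6][cH:4]o1` the ring carries an open chain of four carbons with two double bonds on C9, beside the ring oxygen, while C4, on the other side of that oxygen, bears hydrogen. In `CO/[CH:8]=[CH:5]/C#N` the methoxy group stands on C8 and the cyano group on C5. Two bonds form, C9-C5 and C4-C8. C5-C8 drops to a single bond, C9-C7 and C6-C4 drop to single bonds, and C7-C6 rises to a double bond. The transition state has a ring of six reacting atoms and is endo, with cyano as the reference group.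

As drawn, from left to right, this step is a Diels-Alder reaction.

How high is the barrier of this step, and what happens to that figure when the kind of energy or the method is changed? A number needs a convention: energies are given in electronic energy at ωB97M-V/def2-TZVP//B3LYP-D3(BJ)/def2-SVP in the gas phase and a barrier is counted from the separated molecules, unless something else is named. On that footing the calculation finds a barrier of 27.8 kcal/mol at ωB97M-V/def2-TZVP//B3LYP-D3(BJ)/def2-SVP in the gas phase, in electronic energy, above the separated molecules.

What does that figure leave out? Zero-point energy is the vibrational energy a molecule keeps even at absolute zero. Counting it, the step has a barrier of 28.4 kcal/mol at ωB97M-V/def2-TZVP//B3LYP-D3(BJ)/def2-SVP in the gas phase, in electronic energy with zero-point energy, above the separated molecules. What of enthalpy? Here the step shows a barrier of 27.9 kcal/mol at ωB97M-V/def2-TZVP//B3LYP-D3(BJ)/def2-SVP in the gas phase, in enthalpy, above the separated molecules. Free energy comes next, and it asks for two further choices: the treatment of the low modes and the standard state. The harmonic treatment yields a barrier of 41.5 kcal/mol at ωB97M-V/def2-TZVP//B3LYP-D3(BJ)/def2-SVP in the gas phase, in free energy (harmonic, 1 atm), above the separated molecules. A different treatment of the low modes yields a barrier of 42.3 kcal/mol at ωB97M-V/def2-TZVP//B3LYP-D3(BJ)/def2-SVP in the gas phase, in free energy (low modes after Grimme, 1 atm), above the separated molecules. Then the standard state is changed: the harmonic route has a barrier of 39.6 kcal/mol at ωB97M-V/def2-TZVP//B3LYP-D3(BJ)/def2-SVP in the gas phase, in free energy (harmonic, 1 M), above the separated molecules, and the low-mode route has a barrier of 40.4 kcal/mol at ωB97M-V/def2-TZVP//B3LYP-D3(BJ)/def2-SVP in the gas phase, in free energy (low modes after Grimme, 1 M), above the separated molecules.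

What if the structures stay and only the method changes? Keeping the structures of the saddle point and of the minima on both sides as B3LYP-D3(BJ)/def2-SVP gave them, the barrier in electronic energy above the separated molecules in the gas phase is 24.9 kcal/mol at B3LYP-D3(BJ)/def2-SVP, 26.1 kcal/mol at M06-2X/6-311+G(d,p), 25.3 kcal/mol at M06-2X/6-31G(d), 26.7 kcal/mol at ωB97X-D/def2-SVP and 27.8 kcal/mol at ωB97M-V/def2-TZVP. How far does each method stand from the one that made the geometries? Taking them in turn, with B3LYP-D3(BJ)/def2-SVP as the reference, M06-2X/6-311+G(d,p)//B3LYP-D3(BJ)/def2-SVP gives a barrier, counted from the separated molecules, that is 1.2 kcal/mol higher, in electronic energy in the gas phase. Then, with B3LYP-D3(BJ)/def2-SVP as the reference, M06-2X/6-31G(d)//B3LYP-D3(BJ)/def2-SVP moves the barrier, counted from the separated molecules, by no more than 0.4 kcal/mol, in electronic energy in the gas phase: the two values count as about the same. Finally, with B3LYP-D3(BJ)/def2-SVP as the reference, ωB97X-D/def2-SVP//B3LYP-D3(BJ)/def2-SVP gives a barrier, counted from the separated molecules, that is 1.8 kcal/mol higher, in electronic energy in the gas phase.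

Where does the step lead? The step has a 3.8 kcal/mol reaction energy at ωB97M-V/def2-TZVP//B3LYP-D3(BJ)/def2-SVP in the gas phase, in electronic energy, between the minima at the two ends of the path. The same path carries a 14.2 kcal/mol reaction energy at B3LYP-D3(BJ)/def2-SVP in the gas phase, in electronic energy, between the minima at the two ends of the path.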